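`CC(C)(C)/[N:3]=[C:4](\C)[O:7][C:8](C)=O`

Look at what sits on the reacting atoms. N3 carries a tert-butyl group and a double bond to C4. C4 carries a methyl group and O7, and O7 carries an acetyl group through C8. The reaction as drawn is `CC(C)(C)/[N:3]=[C:4](\C)[O:7][C:8](C)=O>>CC(C)(C)[N:3]([C:8](C)=O)[C:4](C)=[O:7]`. As drawn, from left to right, this step is a Mumm rearrangement.

The acetyl carbon C8 has to change partners: the N3-C8 bond forms and the O7-C8 bond breaks. C4-O7 rises to a double bond and C4-N3 drops to a single bond. On the right-hand side, N3 holds the tert-butyl group and two acetyl groups.

What does this shift of the acetyl group cost, and what does it pay back? How far do those two answers differ from level to level? The saddle point and the minima on both sides were optimised at B3LYP-D3(BJ)/def2-SVP, and every further level is a single point on those geometries. Energies are given in electronic energy at B3LYP-D3(BJ)/def2-SVP in the gas phase, unless something else is named, and a barrier is counted from the reactant at its lowest located minimum.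

At the geometry's own level, the calculation gives a barrier of 16.0 kcal/mol in electronic energy above the reactant at its lowest located minimum at B3LYP-D3(BJ)/def2-SVP in the gas phase. The step comes out with a -9.9 kcal/mol reaction energy in electronic energy between the separate, relaxed molecules of the two sides at B3LYP-D3(BJ)/def2-SVP in the gas phase.

How high is the barrier with a different basis set? The same structures carry a barrier of 16.2 kcal/mol in electronic energy above the reactant at its lowest located minimum at B3LYP-D3(BJ)/6-31G(d)//B3LYP-D3(BJ)/def2-SVP in the gas phase. Beside it stands a -8.4 kcal/mol reaction energy in electronic energy between the separate, relaxed molecules of the two sides at B3LYP-D3(BJ)/6-31G(d)//B3LYP-D3(BJ)/def2-SVP in the gas phase. Set against B3LYP-D3(BJ)/def2-SVP, B3LYP-D3(BJ)/6-31G(d)//B3LYP-D3(BJ)/def2-SVP moves the barrier, counted from the reactant at its lowest located minimum, by 0.2 kcal/mol, which counts as about the same, both in electronic energy in the gas phase.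

Now a different functional name enters, with the basis set of the starting level. Next in line is a barrier of 16.7 kcal/mol in electronic energy above the reactant at its lowest located minimum at ωB97X-D/def2-SVP//B3LYP-D3(BJ)/def2-SVP in the gas phase. For the two sides, the figure is a -10.4 kcal/mol reaction energy in electronic energy between the separate, relaxed molecules of the two sides at ωB97X-D/def2-SVP//B3LYP-D3(BJ)/def2-SVP in the gas phase. Set against B3LYP-D3(BJ)/def2-SVP, ωB97X-D/def2-SVP//B3LYP-D3(BJ)/def2-SVP moves the barrier, counted from the reactant at its lowest located minimum, by 0.8 kcal/mol, which counts as about the same, both in electronic energy in the gas phase.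

Keep that name and change the basis set. This pairing yields a barrier of 16.6 kcal/mol in electronic energy above the reactant at its lowest located minimum at ωB97X-D/6-311+G(d,p)//B3LYP-D3(BJ)/def2-SVP in the gas phase. The two sides then stand at a -9.2 kcal/mol reaction energy in electronic energy between the separate, relaxed molecules of the two sides at ωB97X-D/6-311+G(d,p)//B3LYP-D3(BJ)/def2-SVP in the gas phase. Set against B3LYP-D3(BJ)/def2-SVP, ωB97X-D/6-311+G(d,p)//B3LYP-D3(BJ)/def2-SVP moves the barrier, counted from the reactant at its lowest located minimum, by 0.6 kcal/mol, which counts as about the same, both in electronic energy in the gas phase.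

One name remains, on that same basis set. Here the saddle point sits at a barrier of 19.5 kcal/mol in electronic energy above the reactant at its lowest located minimum at M06-2X/6-311+G(d,p)//B3LYP-D3(BJ)/def2-SVP in the gas phase. The two sides come to a -8.3 kcal/mol reaction energy in electronic energy between the separate, relaxed molecules of the two sides at M06-2X/6-311+G(d,p)//B3LYP-D3(BJ)/def2-SVP in the gas phase. Set against B3LYP-D3(BJ)/def2-SVP, M06-2X/6-311+G(d,p)//B3LYP-D3(BJ)/def2-SVP raises the barrier, counted from the reactant at its lowest located minimum, by 3.5 kcal/mol, both in electronic energy in the gas phase.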